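`[NH:8]=[CH2:9].C=C[N:4]([OH:7])[CH2:2]C`

Six atoms make up the ring in which everything happens here: C9 and N8 of the imine, H7, O7, N4 and C2 of the hydroxylamine. The imine is `[NH:8]=[CH2:9]`, the smallest one there is. Its partner is `C=C[N:4]([OH:7])[CH2:2]C`, a nitrogen that carries a vinyl group, an ethyl group and a hydroxyl group. The products are `C=C[N:4]=[O:7]` and `C[CH2:2][CH2:9][NH2:8]`.

Going round the ring, the bookkeeping is simple. C9-C2 forms, which ties the methylene carbon of the ethyl group to the imine carbon. N8-H7 forms as well, and the imine nitrogen ends up as a primary amine. On the other side C2-N4 breaks, which frees the ethyl group from its nitrogen, and H7-O7 breaks, which takes the hydrogen off the oxygen. In the drawn structures N4-O7 rises to a double bond and C9-N8 drops to a single bond. Two bonds form and two bonds break, all in the same step.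

What the drawing leaves open is the timing and the price. Does the hydrogen cross from O7 to N8 while the ethyl group is passed over, or does one event come ahead of the other? Where along the way does the top of the hill stand? And how high is it?

Two conventions before any number: the charges are IAO charges and the bond orders are of Wiberg's kind, in the IAO basis. Also, unless something else is named, an energy here is an electronic energy at B3LYP-D3(BJ)/def2-SVP in the gas phase, and a barrier is counted from the complex of the two partners.

The thing to look at on the way up is how the ethyl carbon C2 stands between the nitrogen it leaves and the carbon it is going to, and where H7 sits between O7 and N8. The computed path shows that at 25% of the stretch of the path in which the bonds change the electronic energy at B3LYP-D3(BJ)/def2-SVP in the gas phase is 56.9 kcal/mol above the complex of the two partners, with C9-C2 at 2.64 Å (bond order 0.04), N8-H7 at 1.56 Å (0.19), C2-N4 at 2.04 Å (0.68), H7-O7 at 1.01 Å (0.68).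

Where is the summit? In the calculation the transition state lies at 46% of the stretch of the path in which the bonds change. The climb to it comes out as a barrier of 72.8 kcal/mol in electronic energy above the complex of the two partners at B3LYP-D3(BJ)/def2-SVP in the gas phase. A second treatment of the energy on the same geometries gives a barrier of 84.3 kcal/mol in electronic energy above the complex of the two partners at ωB97M-V/def2-TZVP//B3LYP-D3(BJ)/def2-SVP in the gas phase.

Now the sequence of the four events. For the hydrogen and its two neighbours, along the path H7-O7 and N8-H7 change together. For the carbon-carbon bond set against the hydrogen transfer, along the path N8-H7 changes before C9-C2. The same question can be put for the two bonds at the ethyl carbon, the one given up and the one taken on, and here along the path C2-N4 changes before C9-C2.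

What remains is the product end of the stretch. The points of interest there are the distance between C2 and C9, which are to become neighbours in the propyl chain, and the gaps that have opened from C2 to N4 and from H7 to O7. The path ends this stretch as follows: at 99% of the stretch of the path in which the bonds change the electronic energy at B3LYP-D3(BJ)/def2-SVP in the gas phase is 28.9 kcal/mol above the complex of the two partners, with C9-C2 at 1.69 Å (bond order 0.94), N8-H7 at 1.02 Å (0.87), C2-N4 at 2.63 Å (0.04), H7-O7 at 1.81 Å (0.06).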